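`C/[C:6](C1OCCO1)=[S+:1]\[O-:7].C[C:9]#[CH:3]>>C[C@@:6]1(C2OCCO2)[S:1][O:7][C:9](C)=[CH:3]1`

`CCC/[C:6](C)=[S+:1]/[O-:7].C[C:9]#[CH:3]>>CCC[C@:6]1(C)[S:1][O:7][C:9](C)=[CH:3]1`

The two reactions shown share their class: either one, taken from left to right as drawn, is a 1,3-dipolar cycloaddition of a sulfine (a thiocarbonyl oxide) to an alkyne.

One thing separates the 1,3-dioxolan-2-yl member from the propyl member: the group on C6. In the 1,3-dioxolan-2-yl member this group is a five-membered ring with two oxygens, attached through the ring carbon between those oxygens; in the propyl member it is an unbranched chain of three carbons, attached through an end carbon. In both members the left-hand side holds two separate molecules, a sulfine and propyne. In the sulfine, C6 is double-bonded to S1, which has a formal positive charge and is bonded to O7, with its formal negative charge. In propyne, C3 and C9 share the triple bond. The right-hand side holds one molecule, with a five-membered ring of C6, S1, O7, C9 and C3. Its new bonds are C6-C3 and O7-C9. C6-S1 drops to a single bond, C3-C9 is a double bond on this side, and the formal charges on S1 and O7 are gone. The changed group is bonded directly to C6 on both sides. C6 is thus an atom whose bonds change: a sulfine carbon on the left, a ring atom bearing the group on the right.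

The reaction energies compared are electronic ones, for the gas phase; lower means further towards the negative; at 1.0 kcal/mol or less apart, two reaction energies are too close to call; for both members the reaction energy is taken between the separate, relaxed molecules of the two sides, right-hand side less left-hand side; at neither level is a structure relaxed again: reactants and products stand as optimised at B3LYP-D3(BJ)/def2-SVP.

For the reaction energy at B3LYP-D3(BJ)/def2-SVP the calculation returns -64.3 kcal/mol for the 1,3-dioxolan-2-yl member and -59.8 kcal/mol for the propyl member; the difference comes to 4.5 kcal/mol, and the lower value belongs to the 1,3-dioxolan-2-yl member.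

Taken at ωB97M-V/def2-TZVP, the reaction energy is -53.5 kcal/mol in the 1,3-dioxolan-2-yl member's case and -49.0 kcal/mol in the propyl member's: a difference of 4.5 kcal/mol, and the 1,3-dioxolan-2-yl member lies lower.

Subtracting the 1,3-dioxolan-2-yl member's reaction energy from the propyl member's gives the energy of a formal exchange: the propyl member's reaction forwards, the 1,3-dioxolan-2-yl member's backwards.

From B3LYP-D3(BJ)/def2-SVP to ωB97M-V/def2-TZVP, +10.8 kcal/mol is the shift of the 1,3-dioxolan-2-yl member's reaction energy and +10.8 kcal/mol that of the propyl member's; the difference is +4.5 kcal/mol both times: unchanged to the tenth.

For 566 pairs from 461 reactions of the class, signs aside, the median is 11.6 kcal/mol for a reaction energy's shift and 0.6 kcal/mol for a difference's change, and 1.8 kcal/mol bounds the change in eight pairs out of ten; for the 435 pairs that can be ranked at B3LYP-D3(BJ)/def2-SVP, the ranking at ωB97M-V/def2-TZVP is the same in 374, reversed in none and too close to call in 61; that count includes this pair.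

Looking ahead to the next pair of this class, take the difference at ωB97M-V/def2-TZVP to be its value at B3LYP-D3(BJ)/def2-SVP: within 1.8 kcal/mol of that value eight times out of ten; the ranking is kept in 374 of 435 ranked pairs; the 0.6 kcal/mol of a difference compares with 11.6 kcal/mol for a reaction energy on its own: at least double; the accuracy of either level is not what these counts test.

The rule holds exactly here: the difference is the same to the tenth at both settings; the 1,3-dioxolan-2-yl member stays the lower member, at B3LYP-D3(BJ)/def2-SVP and at ωB97M-V/def2-TZVP.

How often such an estimate holds was counted on some computed cases of the class; for further cases it may hold less often.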